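Could you walk me along this reaction, from the two starting molecules to the ring system on the other side?

Gladly. We start at the reactant end, where every bond stands as drawn on the left of this reaction: `C[C:9]1=[N+:3]([O-:8])CCC1.C[C:1](CO)=[CH2:6]>>C[C@@:9]12CCC[N:3]1[O:8][C@:1](C)(CO)[CH2:6]2`. As drawn, from left to right, this step is a 1,3-dipolar cycloaddition of a nitrone to an alkene.

Let us read the left side slowly. One partner, `C[C:9]1=[N+:3]([O-:8])CCC1`, is a five-membered ring. In it C9 carries a methyl group and is double-bonded to N3. N3 bears a formal positive charge and holds O8, which bears a formal negative charge. The three remaining ring atoms are methylene groups. The other partner, `[CH2:6]=[C:1](C)CO`, is an open chain. Its C1 carries a methyl group and a hydroxymethyl group, and C1 is double-bonded to C6, a methylene end.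

Now compare the right side. Two bonds form: C9-C6 and O8-C1. C9-N3 drops to a single bond, and C6-C1 drops to a single bond. The formal charges on N3 and O8 are gone. The product, `C[C@@]1(CO)C[C@]2(C)CCCN2O1`, has two five-membered rings that share one bond. The transition state on this path has the exo shape.

That much anyone can read from the drawing. The energies and the atom positions along the way come from the calculation. A word on convention: unless something else is named, an energy here is an electronic energy at B3LYP-D3(BJ)/def2-SVP in the gas phase and a barrier is counted from the complex of the two partners. Likewise, by bond order is meant the Wiberg bond order in the IAO basis.

Take the pair C9 and C6 and the pair O8 and C1: 24% into the stretch of the path in which the bonds change, the electronic energy at B3LYP-D3(BJ)/def2-SVP in the gas phase stands at 14.5 kcal/mol above the complex of the two partners; C9-C6 is 2.38 Å long (bond order 0.16), O8-C1 is 2.37 Å long (0.13).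

Where does the transition state for forming C9-C6 and O8-C1 lie? The transition state lies at 48% of the stretch of the path in which the bonds change.

How high is the barrier to closing C9-C6 and O8-C1? The path shows a barrier of 19.4 kcal/mol above the complex of the two partners, in electronic energy at B3LYP-D3(BJ)/def2-SVP in the gas phase. Beside it stands a barrier of 22.0 kcal/mol above the complex of the two partners, in electronic energy at ωB97M-V/def2-TZVP//B3LYP-D3(BJ)/def2-SVP in the gas phase.

Is this transition state, with C9-C6 and O8-C1 forming, early or late? At the transition state the two forming bonds stand, on average, at 41% of their change in bond order; under 40% counts as early and over 60% as late, so it is central; the per cent of the stretch measures something else, the place on the way. Along the path the bonds change in one stage.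

Now look once more at C9 and C6, and at O8 and C1: 76% into the stretch of the path in which the bonds change, the electronic energy at B3LYP-D3(BJ)/def2-SVP in the gas phase stands at 8.8 kcal/mol above the complex of the two partners; C9-C6 is 1.75 Å long (bond order 0.82), O8-C1 is 1.89 Å long (0.61).

From the point at 76% of that stretch the energy has 20.0 kcal/mol yet to fall to the minimum at the product end of the path. The calculation gives a -11.2 kcal/mol reaction energy between the minima at the two ends of the path, in electronic energy at B3LYP-D3(BJ)/def2-SVP in the gas phase.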